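Start with me at the reactant end, where you have two separate molecules and every bond is still as drawn. One is `C[CH:2]=[N+:3]=[N-:4]`: a methyl group on C2, then C2 joined to N3, and N3 joined to the terminal N4, with a formal positive charge on N3 and a formal negative charge on N4. The other is `C1[CH:7]=[CH:9]1`, a ring of three carbons whose double bond lies between C7 and C9, bridged by a methylene group.

Now look at the product, `C[C@@H:2]1[N:3]=[N:4][C@H:9]2C[C@@H:7]12`. What has to happen to get there? Two bonds form: C2-C7 is a new bond, and N4-C9 is a new bond. The three-carbon ring is kept, and a second ring made of C2, N3, N4, C9 and C7 is fused onto it. C2-N3 drops to a single bond, C7-C9 drops to a single bond, and the formal charges on the two nitrogen atoms are gone. At the saddle point the reacting atoms form a ring of five atoms.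

That leaves you with questions that the drawing alone cannot settle. Where on the path does the transition state lie? How long are the two new bonds there? How high is the climb? And does the path pass through one stage or several?

Two conventions are needed for the walk. For the energies, barriers are counted from the complex of the two partners; unless something else is named they are given in electronic energy, in the gas phase, at B3LYP-D3(BJ)/def2-SVP. For the bonds, the charges are IAO charges and the bond orders are of Wiberg's kind, in the IAO basis.

Take the number of stages at once: in the calculation, the path has a single stage. So there is one summit to find. Where is it? The computed path says that the transition state lies at 26% of the stretch of the path in which the bonds change, and judged by how far the bond changes have come, the transition state is early.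

Go to that place and look at the two gaps, the one between C2 and C7 and the one between N4 and C9. Here, 26% into the stretch of the path in which the bonds change, the electronic energy at B3LYP-D3(BJ)/def2-SVP in the gas phase stands at 8.6 kcal/mol above the complex of the two partners; C2-C7 is 2.29 Å long (bond order 0.28), N4-C9 is 2.44 Å long (0.21).

How high is that as a barrier? The optimised structures yield an 8.6 kcal/mol barrier in electronic energy above the complex of the two partners at B3LYP-D3(BJ)/def2-SVP in the gas phase. On the same geometries, a second energy evaluation returns a 10.5 kcal/mol barrier in electronic energy above the complex of the two partners at ωB97M-V/def2-TZVP//B3LYP-D3(BJ)/def2-SVP in the gas phase.

Beyond the summit, ask of each new bond where its change reaches the midpoint. For the carbon-carbon contact, C2-C7 reaches half of its change at 40% of the stretch of the path in which the bonds change. For the nitrogen-carbon contact, N4-C9 reaches half of its change at 50% of that stretch.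

Now move on toward the product end and keep your eye on the same two distances and on the energy. What do you find in the molecule there? You find this: 76% into the stretch of the path in which the bonds change, the electronic energy at B3LYP-D3(BJ)/def2-SVP in the gas phase stands at 31.2 kcal/mol below the complex of the two partners; C2-C7 is 1.65 Å long (bond order 0.92), N4-C9 is 1.94 Å long (0.74).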